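In `FC(F)(F)[C:3]1=[N:1][C@H:4](c2cccc(Cl)c2)[CH2:5]1>>FC(F)(F)[C:3](/[N:1]=[CH:4]\c1cccc(Cl)c1)=[CH2:5]`, the bond that has to break is C5-C4, and the drawing marks none that forms. The step drawn here, read from left to right, is a four-electron ring opening of a 1-azetine. The drawn structures also demand a reorganisation of the remaining bonds: C5-C3 rises to a double bond, N1-C4 rises to a double bond, and C3-N1 drops to a single bond. The reactant is a four-membered ring. C3 carries the trifluoromethyl group and stands in the ring's carbon-nitrogen double bond; C4 carries a hydrogen and the chlorophenyl group; C5 is a methylene end. The bond to be cleaved therefore joins the methylene end to the carbon bearing the aryl ring. By bond order is meant the Wiberg bond order in the IAO basis, by charge the IAO charge, at B3LYP-D3(BJ)/def2-SVP. Three questions arise from these structures. How far has C5-C4 stretched at the saddle point? Where do the other three bonds stand at that point? Does either carbon of the breaking bond take up charge as the two atoms part?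

The ring starts with C5-C4 measuring 1.57 Å at the reactant end of the path, and the saddle point shows C5-C4 measuring 2.15 Å at the transition state. This stretched bond has a bond order of 0.53 for C5-C4, and C5-C4 has covered 48% of the way to its product bond order. Around the opening ring, the calculation has a bond order of 1.30 for C5-C3, a bond order of 1.29 for N1-C4 and a bond order of 1.58 for C3-N1. This is a central transition state, and along the path the bonds change in one stage. Now the charges at the two ends of the breaking bond. The methylene end appears as C5 with a charge of -0.29 e at the reactant end of the path and C5 with a charge of -0.33 e at the transition state. The carbon bearing the aryl ring appears as C4 with a charge of 0.02 e at the reactant end of the path and C4 with a charge of 0.07 e at the transition state.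

How high does the path climb, and where does it end? Energies are given in electronic energy at ωB97M-V/def2-TZVP//B3LYP-D3(BJ)/def2-SVP in the gas phase, unless something else is named, and a barrier is counted from the reactant at its lowest located minimum. The computed climb from the ring to the saddle point comes out as a 39.2 kcal/mol barrier in electronic energy above the reactant at its lowest located minimum at ωB97M-V/def2-TZVP//B3LYP-D3(BJ)/def2-SVP in the gas phase. With a continuum medium included, going from the gas phase to the SMD (solvation model based on density) continuum model of acetonitrile at B3LYP-D3(BJ)/def2-SVP, in electronic energy, raises the barrier, counted from the reactant at its lowest located minimum, by 1.2 kcal/mol. The step ends at the open-chain product `C=C(/N=C\c1cccc(Cl)c1)C(F)(F)F`, with a reaction energy in electronic energy between the separate, relaxed molecules of the two sides at ωB97M-V/def2-TZVP//B3LYP-D3(BJ)/def2-SVP in the gas phase that comes to -2.9 kcal/mol.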